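Come with me to the reactant end of the path, and keep the reaction as drawn in front of you: `CC(=O)[N:2]=[S@:1](c1cccc(Cl)c1)[CH2:9][C:3](C)=[CH2:5]>>CC(=O)[N:2]([CH2:5][C:3](C)=[CH2:9])[S:1]c1cccc(Cl)c1`. The step drawn here, read from left to right, is a [2,3] rearrangement of an allyl sulfilimine to an N-allyl sulfenamide.

Read the left side atom by atom. S1 carries three groups: the chlorinated aryl ring, N2 through a double bond, and the methylene carbon C9. N2 holds the acetyl group. C9 is joined to C3, C3 bears a methyl group, and C3 is double-bonded to the terminal methylene carbon C5.

Now read the right side, and you will see what has to happen. N2 is bonded to C5, and S1 has parted from C9 while keeping its aryl ring and N2. So C5-N2 forms and C9-S1 breaks. S1-N2 drops to a single bond, and the carbon chain answers too: C3-C9 rises to a double bond and C5-C3 drops to a single bond. Notice that the allyl unit has reversed its attachment: the carbon that ends up on nitrogen is C5, the other end of the chain, and C9, once tied to sulfur, becomes the new terminal methylene.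

Two conventions for the walk along the path. What follows is electronic energy at B3LYP-D3(BJ)/def2-SVP in the gas phase, with each barrier counted from the minimum at the reactant end of the path, wherever nothing else is named. By bond order is meant the Wiberg bond order in the IAO basis, by charge the IAO charge.

Watch two pairs of atoms from here on: C5 with N2, and C9 with S1. 25% into the stretch of the path in which the bonds change, the electronic energy at B3LYP-D3(BJ)/def2-SVP in the gas phase stands at 5.5 kcal/mol above the minimum at the reactant end of the path; C5-N2 is 2.73 Å long (bond order 0.06), C9-S1 is 2.11 Å long (0.65).

Where does the transition state lie? The transition state comes at 55% of the stretch of the path in which the bonds change. Look at C5 and N2 once more, and at C9 and S1: 55% into the stretch of the path in which the bonds change, the electronic energy at B3LYP-D3(BJ)/def2-SVP in the gas phase stands at 9.4 kcal/mol above the minimum at the reactant end of the path; C5-N2 is 2.35 Å long (bond order 0.25), C9-S1 is 2.51 Å long (0.32). The path goes on beyond the point at 55% of that stretch: the energy there is still 37.4 kcal/mol above the minimum at the product end of the path. The calculation gives a -28.0 kcal/mol reaction energy at B3LYP-D3(BJ)/def2-SVP in the gas phase, in electronic energy, between the minima at the two ends of the path.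

How high is the barrier, then? In the calculation it comes out as a barrier of 9.4 kcal/mol at B3LYP-D3(BJ)/def2-SVP in the gas phase, in electronic energy, above the minimum at the reactant end of the path. Right beside it stands a barrier of 20.8 kcal/mol at ωB97M-V/def2-TZVP//B3LYP-D3(BJ)/def2-SVP in the gas phase, in electronic energy, above the minimum at the reactant end of the path.

Is the transition state early, central or late? At the transition state the two forming and breaking bonds stand, on average, at 44% of their change in bond order; under 40% counts as early and over 60% as late, so it is central; the per cent of the stretch measures something else, the place on the way. The path has a single stage.

Do the two bonds change together or one after the other? Along the path C5-N2 lags behind C9-S1. You can put a place on each bond. C9-S1 reaches half of its change at 45% of the stretch of the path in which the bonds change, and C5-N2 reaches half of its change at 72% of that stretch. The def2-SVP basis is too small for the bonds of oxidised sulfur. With the geometries unchanged, a better level, ωB97M-V/def2-TZVP, gives this step a reaction energy of -21.0 kcal/mol.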